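`FC(F)(F)[C:5](C(F)(F)F)=[O+:6][O-:9].[OH2:1]>>FC(F)(F)[C:5](C(F)(F)F)([O:6][OH:9])[OH:1]`

`Fc1cccc([C:5](c2cccc(F)c2)=[O+:6][O-:9])c1.[OH2:1]>>Fc1cccc([C:5](c2cccc(F)c2)([O:6][OH:9])[OH:1])c1`

One class holds both reactions shown: taken from left to right as drawn, either one is an addition of the O-H bond of a single water or alcohol molecule across a carbonyl oxide, computed in the gas phase.

One thing separates the two structures: the group on C5. The trifluoromethyl member carries two trifluoromethyl groups on that carbon, and the 3-fluorophenyl member carries two 3-fluorophenyl groups. The left-hand side of each reaction holds two separate molecules. One is the carbonyl oxide, where C5 is double-bonded to O6, O6 carries a formal positive charge, and O9, bonded to O6, carries a formal negative charge. The other is a water molecule, with O1 as its oxygen and H1 as one of its hydrogens. The right-hand side of each reaction holds one neutral molecule, in which C5 bears four single bonds. In both reactions, two bonds are new on that side: C5-O1, a bond to a hydroxyl oxygen, and O9-H1, a bond that puts a hydrogen on the outer oxygen of the oxygen-oxygen unit. O1-H1 is lost. C5-O6 drops to a single bond, and both formal charges are gone. On both sides of both reactions, the changed groups stand directly on C5, an atom whose bonds change. Their fluorines lie further off: in the trifluoromethyl member on the carbon bonded to C5, and in the 3-fluorophenyl member on a ring position meta to the ring carbon bonded to C5.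

A difference of 1.0 kcal/mol or less is too close to call; above that, the lower reaction energy is the more negative or less positive one; for both members the reaction energy is taken between the separate, relaxed molecules of the two sides, right-hand side less left-hand side; what is compared throughout is the reaction energy at B3LYP-D3(BJ)/def2-SVP in the gas phase; the four numbers rest on the structures optimised at B3LYP-D3(BJ)/def2-SVP, on which the harmonic frequencies are computed at the same level; free energy is meant at 298.15 K, with each molecule as an ideal gas at 1 atm; where two molecules become one, the free motion of two is traded for vibration in one, and the entropy so lost puts the reaction energy in free energy above the electronic one. The trifluoromethyl member has a reaction energy of -60.9 kcal/mol in electronic energy, the 3-fluorophenyl member one of -41.6 kcal/mol: a difference of 19.3 kcal/mol, and the trifluoromethyl member lies lower. In free energy the trifluoromethyl member shows a reaction energy of -46.4 kcal/mol, the 3-fluorophenyl member one of -28.7 kcal/mol; the two differ by 17.7 kcal/mol, with the trifluoromethyl member the lower. The difference, the 3-fluorophenyl member's reaction energy less the trifluoromethyl member's, is what a formal exchange would cost or give: the 3-fluorophenyl member's reaction forwards together with the trifluoromethyl member's backwards. The shifts from electronic energy to free energy are +14.5 kcal/mol (the trifluoromethyl member) and +12.9 kcal/mol (the 3-fluorophenyl member): the difference goes from +19.3 kcal/mol to +17.7 kcal/mol, a change of 1.6 kcal/mol. For this class the count runs over 132 pairs, which draw on 95 reactions: by size, reaction energies shift by 15.4 kcal/mol in the median and differences change by 0.7 kcal/mol; eight in ten differences change by no more than 1.6 kcal/mol; ranking is possible in electronic energy for 87 pairs: in free energy the ranking comes out the same in 79, opposite in 1, too close to call in 7; this pair was itself counted. For a pair of the class that was not counted, no correction is applied: the difference in electronic energy is taken over in free energy, and eight times out of ten that misses by 1.6 kcal/mol or less; in 79 of the 87 ranked pairs the lower member stays the same; for a single reaction energy the median shift is 15.4 kcal/mol, two times the difference's 0.7 kcal/mol or more; agreement between the two settings is counted; the accuracy of the harmonic treatment is a separate matter. For this pair the rule is off by 1.6 kcal/mol, a miss within the 1.6 kcal/mol that covers eight pairs in ten; and the trifluoromethyl member keeps the lower reaction energy from electronic energy to free energy.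

How often such an estimate holds was counted on some computed cases of the class; for further cases it may hold less often.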